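`F[B-:5](F)([CH2:3][CH:4]=[CH2:8])[N+:1](C1OCCO1)=[CH2:9]`

The question is how high the barrier of this one step comes out at each of four levels of theory, and what reaction energy stands beside it at each.

The ring of six atoms in which the bonds change at the saddle point runs through N1, B5, C3, C4, C8 and C9 and closes back on N1, and it belongs to the step `F[B-:5](F)([CH2:3][CH:4]=[CH2:8])[N+:1](C1OCCO1)=[CH2:9]>>F[B:5](F)[N:1](C1OCCO1)[CH2:9][CH2:8][CH:4]=[CH2:3]`. As drawn, from left to right, this step is a transfer of the allyl group from boron to the imine carbon within the adduct of an allylborane with an imine, over a ring of six, giving an aminoborane. At the saddle point this ring is a boat.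

Read the reactant from its left side. B5 carries two fluorines and the allyl group, which is bonded to boron through C3. C4 and C8 share a double bond. N1 is bonded to B5, is doubly bonded to C9, and bears a five-membered ring with two oxygens. B5 has a formal negative charge and N1 a formal positive one.

Now read the product. Both of these atoms are neutral, and B5 keeps its two fluorines and its bond to N1. C8-C9 forms and C3-B5 breaks. C4-C3 rises to a double bond. C8-C4 drops to a single bond, and N1-C9 drops to a single bond as well. The allyl group is thus joined to C9 through C8, and C3 has become a methylene end.

The saddle point and the minima on both sides were optimised at B3LYP-D3(BJ)/def2-SVP, and the other three levels are single points on those geometries. What barrier and what reaction energy does the geometry's own level give? What do M06-2X/6-31G(d), M06-2X/6-311+G(d,p) and M06-2X/def2-TZVP give, and how large is the shift in each case?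

The level is B3LYP-D3(BJ)/def2-SVP in the gas phase, the energies are given in electronic energy and a barrier is counted from the reactant at its lowest located minimum, unless something else is named. For the step as drawn, the calculation arrives at a 9.7 kcal/mol barrier in electronic energy above the reactant at its lowest located minimum at B3LYP-D3(BJ)/def2-SVP in the gas phase. Beside it stands a reaction energy that comes to -29.6 kcal/mol in electronic energy between the reactant and the product, each at its lowest located minimum at B3LYP-D3(BJ)/def2-SVP in the gas phase.

The remaining three come next, one after another. The step comes out with an 11.4 kcal/mol barrier in electronic energy above the reactant at its lowest located minimum at M06-2X/6-31G(d)//B3LYP-D3(BJ)/def2-SVP in the gas phase. It also carries a reaction energy that comes to -31.8 kcal/mol in electronic energy between the reactant and the product, each at its lowest located minimum at M06-2X/6-31G(d)//B3LYP-D3(BJ)/def2-SVP in the gas phase. Going from B3LYP-D3(BJ)/def2-SVP to M06-2X/6-31G(d)//B3LYP-D3(BJ)/def2-SVP, in electronic energy in the gas phase, raises the barrier, counted from the reactant at its lowest located minimum, by 1.7 kcal/mol.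

The second of these comes next. Here the step has a 13.2 kcal/mol barrier in electronic energy above the reactant at its lowest located minimum at M06-2X/6-311+G(d,p)//B3LYP-D3(BJ)/def2-SVP in the gas phase. Its companion is a reaction energy that comes to -28.8 kcal/mol in electronic energy between the reactant and the product, each at its lowest located minimum at M06-2X/6-311+G(d,p)//B3LYP-D3(BJ)/def2-SVP in the gas phase. Going from B3LYP-D3(BJ)/def2-SVP to M06-2X/6-311+G(d,p)//B3LYP-D3(BJ)/def2-SVP, in electronic energy in the gas phase, raises the barrier, counted from the reactant at its lowest located minimum, by 3.5 kcal/mol.

The third closes the row. The step now shows a 13.2 kcal/mol barrier in electronic energy above the reactant at its lowest located minimum at M06-2X/def2-TZVP//B3LYP-D3(BJ)/def2-SVP in the gas phase. With it goes a reaction energy that comes to -30.1 kcal/mol in electronic energy between the reactant and the product, each at its lowest located minimum at M06-2X/def2-TZVP//B3LYP-D3(BJ)/def2-SVP in the gas phase. Going from B3LYP-D3(BJ)/def2-SVP to M06-2X/def2-TZVP//B3LYP-D3(BJ)/def2-SVP, in electronic energy in the gas phase, raises the barrier, counted from the reactant at its lowest located minimum, by 3.5 kcal/mol.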